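How does the step `O=C1C=CC(=O)[CH:3]=[C:9]1Cl.C[C:6](=[O:7])[O:10][OH:8]>>O=C1C=CC(=O)[C@@H:3]2[C@@:9]1(Cl)[O:8]2.C[C:6]([OH:7])=[O:10]` run, and how high is its barrier?

C3 bears a hydrogen and is joined to a ring carbonyl carbon. C9 bears the chlorine and is joined to the other ring carbonyl carbon. In the partner, C6 carries a methyl group and the doubly bonded O7, and a chain runs from C6 through O10 and O8 to H8. As drawn, C9-O8, C3-O8 and H8-O7 form, while O8-H8 and O8-O10 break. O10-C6 rises to a double bond, C6-O7 drops to a single bond, and C9-C3 drops to a single bond.

The step drawn here, read from left to right, is an epoxidation of an alkene by a peracid (the Prilezhaev reaction).

From the structures alone, the forecaster judged the double bond between C3 and C9 to be strongly electron-poor, and it expected a barrier well above that of an ordinary alkene. The forecaster reasoned that C3-O8 should change before C9-O8 because the chlorine on C9 would hinder the approach of the oxygen. The forecaster expected a late transition state for so unreactive an alkene, with O8-O10 largely broken and the proton transfer advanced. The forecaster reasoned that the oxygen transfer and the proton shift should be coupled through the cyclic arrangement, and it expected the path to run in one stage.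

Now the path itself. Throughout, barriers are counted from the complex of the two partners; unless something else is named they are given in electronic energy, in the gas phase, at B3LYP-D3(BJ)/def2-SVP. The charges are IAO charges and the bond orders are of Wiberg's kind, in the IAO basis.

Take O8, between C3 and O10: at 26% of the stretch of the path in which the bonds change the electronic energy at B3LYP-D3(BJ)/def2-SVP in the gas phase is 25.0 kcal/mol above the complex of the two partners, with C9-O8 at 2.34 Å (bond order 0.13), C3-O8 at 2.01 Å (0.24), H8-O7 at 1.58 Å (0.17), O8-H8 at 1.02 Å (0.69), O8-O10 at 1.71 Å (0.70).

Where does the transition state lie? The transition state comes at 40% of the stretch of the path in which the bonds change. On the position of the saddle point, the blind forecast that the transition state would be late does not hold: judged by how far the bond changes have come, the transition state is early.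

How high is the climb? The calculation finds a barrier in electronic energy above the complex of the two partners at B3LYP-D3(BJ)/def2-SVP in the gas phase that comes to 28.6 kcal/mol. A second level gives a barrier in electronic energy above the complex of the two partners at ωB97M-V/def2-TZVP//B3LYP-D3(BJ)/def2-SVP in the gas phase that comes to 38.8 kcal/mol. The blind forecast of 30.0 kcal/mol for the barrier in electronic energy above the complex of the two partners at B3LYP-D3(BJ)/def2-SVP in the gas phase was 1.4 kcal/mol too high, which counts as a hit.

Do the bonds change together or one after the other? The blind forecast that the path would run in one stage holds: along the path the bonds change in one stage. As to the sequence, the forecast that C3-O8 would change before C9-O8 along the path holds: along the path C9-O8 lags behind C3-O8. C3-O8 is half changed at 40% of the stretch of the path in which the bonds change, while C9-O8 is half changed at 70% of that stretch. For the proton H8, along the path H8-O7 and O8-H8 change together.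

Now O8-O10 and O8-H8 once more: at 48% of the stretch of the path in which the bonds change the electronic energy at B3LYP-D3(BJ)/def2-SVP in the gas phase is 27.6 kcal/mol above the complex of the two partners, with C9-O8 at 2.16 Å (bond order 0.27), C3-O8 at 1.73 Å (0.58), H8-O7 at 1.49 Å (0.23), O8-H8 at 1.06 Å (0.63), O8-O10 at 1.94 Å (0.37).

The point at 48% of that stretch is not the path's end: its energy stands 68.4 kcal/mol above the minimum at the product end of the path. The step has a reaction energy in electronic energy between the minima at the two ends of the path at B3LYP-D3(BJ)/def2-SVP in the gas phase that comes to -40.8 kcal/mol.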